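Start with what sits on the reacting atoms. In `CC[CH:6]=[N+:2]=[N-:1]` the carbon C6 carries an ethyl group and one hydrogen and is joined to N2, which is joined to the terminal nitrogen N1. In `C[C:9]([N+](=O)[O-])=[CH2:4]` the alkene carbon C9 carries a methyl group and the nitro group, while C4 is a plain methylene end. To reach `CC[C@H:6]1[N:2]=[N:1][CH2:4][C@:9]1(C)[N+](=O)[O-]`, C6-C9 forms and N1-C4 forms, so a ring of five atoms closes.

The forecaster reasoned that C6 would be the nucleophilic end of the diazo compound. It reasoned that the nitro group would pull electron density out of the alkene, and that this pairing should make the climb easier than with a plain alkene. Against this, the forecaster thought that the approach would be hampered by the substituents on C9 and the ethyl group on C6. For the energy of the whole step, the forecaster argued that the trade of two pi bonds for two sigma bonds should release a lot of energy, and that the new ring and the quaternary carbon next to a methine would take some of it back.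

Now the energies, with one convention stated up front: the level is ωB97M-V/def2-TZVP//B3LYP-D3(BJ)/def2-SVP in the gas phase and the energies are given in electronic energy, unless something else is named; a barrier is counted from the separated molecules. For the climb to the saddle point the calculation finds a 9.5 kcal/mol barrier in electronic energy above the separated molecules at ωB97M-V/def2-TZVP//B3LYP-D3(BJ)/def2-SVP in the gas phase. The blind forecast of 13.0 kcal/mol for the barrier in electronic energy above the separated molecules at ωB97M-V/def2-TZVP//B3LYP-D3(BJ)/def2-SVP in the gas phase was 3.5 kcal/mol too high. On the energy of the ring closure as a whole, the blind forecast of -36.0 kcal/mol for the reaction energy in electronic energy between the separate, relaxed molecules of the two sides at ωB97M-V/def2-TZVP//B3LYP-D3(BJ)/def2-SVP in the gas phase was 4.6 kcal/mol too high.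

The same saddle point can be quoted in other kinds of energy. Zero-point energy is the vibrational energy that a molecule keeps even in its lowest vibrational state. With it included one has an 11.3 kcal/mol barrier in electronic energy with zero-point energy above the separated molecules at ωB97M-V/def2-TZVP//B3LYP-D3(BJ)/def2-SVP in the gas phase. The next kind is enthalpy, with a 10.5 kcal/mol barrier in enthalpy above the separated molecules at ωB97M-V/def2-TZVP//B3LYP-D3(BJ)/def2-SVP in the gas phase. Then comes free energy: going from electronic energy to free energy (harmonic, 1 atm) at B3LYP-D3(BJ)/def2-SVP in the gas phase raises the barrier, counted from the separated molecules, by 15.3 kcal/mol. The harmonic treatment leaves a 24.9 kcal/mol barrier in free energy (harmonic, 1 atm) above the separated molecules at ωB97M-V/def2-TZVP//B3LYP-D3(BJ)/def2-SVP in the gas phase. Handling the low modes differently leads to a 24.8 kcal/mol barrier in free energy (low modes after Grimme, 1 atm) above the separated molecules at ωB97M-V/def2-TZVP//B3LYP-D3(BJ)/def2-SVP in the gas phase. Changing the standard state as well, the result is a 23.0 kcal/mol barrier in free energy (low modes after Grimme, 1 M) above the separated molecules at ωB97M-V/def2-TZVP//B3LYP-D3(BJ)/def2-SVP in the gas phase.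

Last, the method can be swapped on fixed geometries: keeping the structures of the saddle point and of the minima on both sides as B3LYP-D3(BJ)/def2-SVP gave them, the barrier in electronic energy above the separated molecules in the gas phase is 5.7 kcal/mol at B3LYP-D3(BJ)/def2-SVP, 8.7 kcal/mol at B3LYP-D3(BJ)/def2-TZVP, 7.1 kcal/mol at PBE0-D3(BJ)/def2-TZVP, 11.7 kcal/mol at ωB97X-D/def2-TZVP and 9.5 kcal/mol at ωB97M-V/def2-TZVP. Against the geometry's own level, in electronic energy in the gas phase, the change from B3LYP-D3(BJ)/def2-SVP to B3LYP-D3(BJ)/def2-TZVP//B3LYP-D3(BJ)/def2-SVP raises the barrier, counted from the separated molecules, by 3.0 kcal/mol. With another functional, in electronic energy in the gas phase, the change from B3LYP-D3(BJ)/def2-SVP to PBE0-D3(BJ)/def2-TZVP//B3LYP-D3(BJ)/def2-SVP raises the barrier, counted from the separated molecules, by 1.4 kcal/mol. Finally, in electronic energy in the gas phase, the change from B3LYP-D3(BJ)/def2-SVP to ωB97X-D/def2-TZVP//B3LYP-D3(BJ)/def2-SVP raises the barrier, counted from the separated molecules, by 6.0 kcal/mol.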